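`Cl[C:3]([CH:6]=[CH2:2])=[CH2:8].COC(=O)[C:5](SC)=[CH2:1]`

In the structures as drawn, C5 of `[CH2:1]=[C:5](SC)C(=O)OC` carries a methylthio group and a methoxycarbonyl group, while its double-bond partner C1 is a bare methylene end. In `[CH2:2]=[CH:6][C:3](=[CH2:8])Cl` the chlorine sits on C3, an inner carbon of the chain C2, C6, C3, C8, and the two ends of that chain, C2 and C8, are methylene ends. The full step, with these labels, is `Cl[C:3]([CH:6]=[CH2:2])=[CH2:8].COC(=O)[C:5](SC)=[CH2:1]>>COC(=O)[C@@:5]1(SC)[CH2:2][CH:6]=[C:3](Cl)[CH2:8][CH2:1]1`.

As drawn, from left to right, this step is a Diels-Alder reaction.

The bonds C2-C5 and C8-C1 form, C6-C3 rises to a double bond, and C2-C6, C3-C8 and C5-C1 each drop to a single bond. The product holds a six-membered ring in which C5 keeps both of its groups and C3 keeps the chlorine. The transition state treated here is exo, with the ester carbonyl group s-cis to the C5-C1 double bond, and its reacting atoms form a ring of six.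

The forecaster reasoned that the ester group would make the alkene electron-poor and speed the reaction. The methylthio group on the same carbon should blunt this in part. The chlorine on C3 was expected to be a weak perturbation of the diene. The forecaster concluded that the barrier would be that of an activated but substituted alkene. The forecaster judged that a change of two pi bonds into two sigma bonds would release much energy. A new quaternary centre should temper this, so the step should be strongly but not maximally downhill.

How high is the barrier, then? One saddle point can carry several numbers, each correct for its own convention. For the main one, energies are given in electronic energy at ωB97M-V/def2-TZVP//B3LYP-D3(BJ)/def2-SVP in the gas phase, unless something else is named, and a barrier is counted from the separated molecules. The computed step has a 19.8 kcal/mol barrier in electronic energy above the separated molecules at ωB97M-V/def2-TZVP//B3LYP-D3(BJ)/def2-SVP in the gas phase. The blind forecast of 20.0 kcal/mol for the barrier in electronic energy above the separated molecules at ωB97M-V/def2-TZVP//B3LYP-D3(BJ)/def2-SVP in the gas phase came out 0.2 kcal/mol too high, which counts as a hit.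

The same structures can be taken through other levels. With the saddle point and the minima on both sides kept as optimised at B3LYP-D3(BJ)/def2-SVP, the barrier in electronic energy above the separated molecules in the gas phase comes to 9.4 kcal/mol at B3LYP-D3(BJ)/def2-SVP, 14.1 kcal/mol at B3LYP-D3(BJ)/def2-TZVP, 16.3 kcal/mol at M06-2X/6-311+G(d,p), 18.2 kcal/mol at M06-2X/def2-TZVP and 19.8 kcal/mol at ωB97M-V/def2-TZVP. Each shift is then counted against the level of the geometry. In electronic energy in the gas phase, the change from B3LYP-D3(BJ)/def2-SVP to B3LYP-D3(BJ)/def2-TZVP//B3LYP-D3(BJ)/def2-SVP raises the barrier, counted from the separated molecules, by 4.7 kcal/mol. Likewise, in electronic energy in the gas phase, the change from B3LYP-D3(BJ)/def2-SVP to M06-2X/6-311+G(d,p)//B3LYP-D3(BJ)/def2-SVP raises the barrier, counted from the separated molecules, by 6.9 kcal/mol. And in electronic energy in the gas phase, the change from B3LYP-D3(BJ)/def2-SVP to M06-2X/def2-TZVP//B3LYP-D3(BJ)/def2-SVP raises the barrier, counted from the separated molecules, by 8.8 kcal/mol.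

The continuum media come last. Going from the gas phase to a conductor-like polarizable continuum model of acetonitrile at B3LYP-D3(BJ)/def2-SVP, in electronic energy, moves the barrier, counted from the separated molecules, by 0.7 kcal/mol, which counts as about the same, and going from the gas phase to the SMD (solvation model based on density) continuum model of acetonitrile at B3LYP-D3(BJ)/def2-SVP, in electronic energy, moves the barrier, counted from the separated molecules, by 0.0 kcal/mol, which counts as about the same. For the other medium, going from the gas phase to a conductor-like polarizable continuum model of toluene at B3LYP-D3(BJ)/def2-SVP, in electronic energy, moves the barrier, counted from the separated molecules, by 0.4 kcal/mol, which counts as about the same, and going from the gas phase to the SMD (solvation model based on density) continuum model of toluene at B3LYP-D3(BJ)/def2-SVP, in electronic energy, moves the barrier, counted from the separated molecules, by 0.1 kcal/mol, which counts as about the same.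

What remains is where the step leads. The path ends with a -43.5 kcal/mol reaction energy in electronic energy between the minima at the two ends of the path at ωB97M-V/def2-TZVP//B3LYP-D3(BJ)/def2-SVP in the gas phase. The same two minima also give a -41.4 kcal/mol reaction energy in electronic energy between the minima at the two ends of the path at B3LYP-D3(BJ)/def2-SVP in the gas phase. The two sides show a -48.0 kcal/mol reaction energy in electronic energy between the separate, relaxed molecules of the two sides at ωB97M-V/def2-TZVP//B3LYP-D3(BJ)/def2-SVP in the gas phase. The blind forecast of -37.0 kcal/mol for the reaction energy in electronic energy between the separate, relaxed molecules of the two sides at ωB97M-V/def2-TZVP//B3LYP-D3(BJ)/def2-SVP in the gas phase came out 11.0 kcal/mol too high.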